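Start with what you can read off the drawing, `C[N:7]1[C:1](=O)[CH2:3][C@@:9]1(C)c1ccc(Br)cc1>>C[N:7]=[C:1]=O.C[C:9](c1ccc(Br)cc1)=[CH2:3]`. What do the reacting atoms carry? N7 carries a methyl group, C1 a carbonyl oxygen and C3 two hydrogens, while C9 carries a methyl group and a bromophenyl ring, with the bromine para to C9. As drawn, from left to right, this step is a [2+2] cycloreversion of a beta-lactam to an alkene and an isocyanate. Which atoms make up the four-membered ring of the reactant? Going round, you meet N7, C1, C3 and C9, and C9 closes back onto N7. N7-C1 is the ring's amide bond, and C9 is its stereocentre. Which bonds go? C3-C1 breaks and C9-N7 breaks, and you can see that these two bonds share no atom. What is new on the right of the arrow? C3-C9 rises to a double bond, which gives an alkene with C3 as its methylene end and C9 bearing the methyl group and the bromophenyl ring. N7-C1 rises to a double bond too, and in the isocyanate C1 now bears two double bonds, one to N7 and one to oxygen. On geometries from B3LYP-D3(BJ)/def2-SVP throughout: electronic energies in the gas phase, with barriers from the reactant at its lowest located minimum. This step's barrier reads 45.3 kcal/mol at B3LYP-D3(BJ)/def2-SVP and 51.1 kcal/mol at ωB97M-V/def2-TZVP, a move by +5.8 kcal/mol. In its class 46 steps are computed alike, median move +2.3 kcal/mol; the middle eight tenths reach from +1.4 kcal/mol to +4.7 kcal/mol: this step lies over the upper end of that span. The class's median move, +2.3 kcal/mol, is smaller than the allowance, so it is the allowance that counts; the class's median added to the barrier at B3LYP-D3(BJ)/def2-SVP estimates the barrier at ωB97M-V/def2-TZVP for a next step computed alike, 2.4 kcal/mol being the allowance: no fewer than eight of ten counted steps lay within the allowance. With no median added, this step's two barriers, 45.3 kcal/mol and 51.1 kcal/mol, are 5.8 kcal/mol apart; the median puts the sum at 47.6 kcal/mol, a distance of 3.5 kcal/mol: outside the allowance. This step does not belong to the 46 steps counted.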